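The bonds to be made and broken are read from the reaction `C=N/[CH:6]=[C:8](/[C:9](=C)O)[NH2:2]>>C=N[CH:6]([C:9](=C)O)[C-:8]=[NH2+:2]`: C9-C6 forms and C9-C8 breaks. A class means here the same pattern of bonds that form, break or change their order, between the same elements; its members are steps of two public data sets, computed anew. The reactant, `C=N/[CH:6]=[C:8](\[NH2:2])[C:9](=C)O`, is a neutral open chain. One end of the chain is a methylene group doubly bonded to an unlabelled nitrogen. That nitrogen is singly bonded to C6, and C6 is doubly bonded to C8. Besides these two bonds, C6 carries one hydrogen. C8 bears no hydrogen: its other two neighbours are C9 and N2, the nitrogen of an amino group. N2, C8 and C6 thus make up an enamine unit. C9 carries a hydroxyl group and is doubly bonded to a terminal methylene group, which makes it the hydroxyl-bearing carbon of an enol. The imine nitrogen, the hydroxyl group and the two methylene ends are bonded alike on both sides of the reaction. In the same step, C8-C6 drops to a single bond and C8-N2 rises to a double bond. At the saddle point, the reacting atoms C6, C8 and C9 form a three-membered ring, and C8-N2, one of the changing bonds, lies outside it. What is new in the product, `C=N[CH:6]([C-:8]=[NH2+:2])[C:9](=C)O`, is a C6 with four singly bonded neighbours: its hydrogen, the imine nitrogen, C8 and C9. C8 now has two neighbours, C6 and N2, and a formal negative charge, while N2 bears two hydrogens and a formal positive charge, leaving the molecule neutral overall. Both barriers are electronic energies in the gas phase, counted from the minimum at the reactant end of the path, on geometries from B3LYP-D3(BJ)/def2-SVP. 79.5 kcal/mol at B3LYP/def2-SVP, 79.0 kcal/mol at B3LYP-D3(BJ)/def2-SVP: this step's barrier moves by -0.5 kcal/mol between the two. Eight of ten of the 116 steps of its class computed alike show a move between -0.6 kcal/mol and +0.3 kcal/mol, with a median of -0.1 kcal/mol: this step lies inside that span. A small median move, -0.1 kcal/mol: what counts on a next step of this class computed alike is the allowance, 0.5 kcal/mol around the barrier at B3LYP/def2-SVP with the median added: it held in eight of ten or more of these steps. This step's own sum, 79.4 kcal/mol, misses its barrier at B3LYP-D3(BJ)/def2-SVP by 0.4 kcal/mol: within the allowance; with nothing added the two barriers lie 0.5 kcal/mol apart; this step is itself among the 116 steps counted.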